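The reaction `CC(=O)OC[C@:2]1(C(F)(F)F)[CH2:3][C:8](=O)[O:4]1>>CC(=O)OC[C:2](C(F)(F)F)=[O:4].O=[C:8]=[CH2:3]` has a ring carbon, C2, that carries a trifluoromethyl group and an acetoxymethyl group, and the methylene carbon C3 stands next to it. As drawn, from left to right, this step is a [2+2] cycloreversion of a beta-lactone to a ketene and a carbonyl compound. The reactant `CC(=O)OC[C@:2]1(C(F)(F)F)[CH2:3][C:8](=O)[O:4]1` has a four-membered ring of the atoms C2, C3, C8 and O4. C8 is the carbonyl carbon of the lactone: it bears an exocyclic oxygen, which has no label, and it is bonded to C3 and to the ring oxygen O4. O4 links C8 to C2, so the ring holds an ester function. C3 bears two hydrogens and lies between C2 and C8. C2 bears no hydrogen. Its four substituents are C3, O4, the trifluoromethyl group and the acetoxymethyl group, all different, and the drawing gives this centre a defined configuration. The acetoxymethyl group is itself an ester, joined to C2 through a methylene carbon, and its carbonyl carbon stands outside the ring and carries a methyl group. None of the bonds in this group changes, and the three carbon-fluorine bonds of the trifluoromethyl group stay as drawn as well. The change is confined to the four ring atoms. Two bonds break: C3-C2 and O4-C8. These two share no atom. The other two ring bonds remain: C3-C8 rises to a double bond, and C2-O4 rises to a double bond. One molecule thus gives two. In the ketene `[CH2:3]=[C:8]=O`, C8 is double-bonded to C3 and to its exocyclic oxygen. In the trifluoromethyl ketone `CC(=O)OC[C:2](=[O:4])C(F)(F)F`, O4 is the carbonyl oxygen on C2, and C2 is a stereocentre no longer. Counted from the reactant at its lowest located minimum; in this class one molecule passes through the saddle point; all at B3LYP-D3(BJ)/def2-SVP in the gas phase, the geometries and harmonic frequencies too. Added here is the change in zero-point energy, the energy that a molecule's vibrations keep even at absolute zero. The barrier goes from 54.5 kcal/mol in electronic energy to 51.4 kcal/mol with zero-point energy: by -3.1 kcal/mol. In the 166 reactions counted for this class the median correction is -3.0 kcal/mol, four in five from -3.5 kcal/mol to -2.6 kcal/mol. Among these reactions a correction of -3.0 kcal/mol brought the electronic barrier to the one with zero-point energy, within a margin of 0.5 kcal/mol, in at least four cases in five. What the median correction gives here, 51.5 kcal/mol, misses the computed 51.4 kcal/mol by 0.1 kcal/mol: inside the margin.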